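In `CS/[CH:2]=[CH:1]/[CH:7]=[CH2:9].COC(=O)C[CH:5]=[O:3]>>COC(=O)C[C@@H:5]1[C@@H:2](SC)[CH:1]=[CH:7][CH2:9][O:3]1`, a methylthio group sits on C2, one end of the diene, and the other end, C9, is a methylene end. C1 and C7 stand between these two ends and carry only hydrogen. In the second molecule the aldehyde carbon C5 carries a methylene group that leads on to a methyl ester group, and O3 is the aldehyde oxygen. As drawn, from left to right, this step is a hetero-Diels-Alder reaction of a diene with a heterodienophile. Two bonds form: C2-C5 and C9-O3. C5-O3 drops to a single bond, as do C2-C1 and C7-C9, while C1-C7 rises to a double bond. The product is a six-membered ring of O3, C5, C2, C1, C7 and C9, with the methylthio group on C2 and the ester side chain on the neighbouring C5.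

The saddle point and the minima on both sides were optimised at B3LYP-D3(BJ)/def2-SVP, and every other level in this account is a single point on those geometries. At the saddle point the reacting atoms form a ring of six atoms, and its shape is exo. What barrier does each level give for this saddle point, and what reaction energy for the step? How far does each barrier stand from the one at the level of the optimisation?

The setting, unless another is named: electronic energy, B3LYP-D3(BJ)/def2-SVP, the gas phase, with a barrier measured from the separated molecules. The calculation gives a barrier of 16.3 kcal/mol above the separated molecules, in electronic energy at B3LYP-D3(BJ)/def2-SVP in the gas phase. For the step it finds a -28.4 kcal/mol reaction energy between the separate, relaxed molecules of the two sides, in electronic energy at B3LYP-D3(BJ)/def2-SVP in the gas phase. A first single point yields a barrier of 22.1 kcal/mol above the separated molecules, in electronic energy at M06-2X/6-311+G(d,p)//B3LYP-D3(BJ)/def2-SVP in the gas phase. The same step carries a -30.3 kcal/mol reaction energy between the separate, relaxed molecules of the two sides, in electronic energy at M06-2X/6-311+G(d,p)//B3LYP-D3(BJ)/def2-SVP in the gas phase. From B3LYP-D3(BJ)/def2-SVP to M06-2X/6-311+G(d,p)//B3LYP-D3(BJ)/def2-SVP the barrier, counted from the separated molecules, rises by 5.8 kcal/mol; both barriers are in electronic energy in the gas phase. A second single point yields a barrier of 24.3 kcal/mol above the separated molecules, in electronic energy at ωB97X-D/6-311+G(d,p)//B3LYP-D3(BJ)/def2-SVP in the gas phase. The same step carries a -27.6 kcal/mol reaction energy between the separate, relaxed molecules of the two sides, in electronic energy at ωB97X-D/6-311+G(d,p)//B3LYP-D3(BJ)/def2-SVP in the gas phase. From B3LYP-D3(BJ)/def2-SVP to ωB97X-D/6-311+G(d,p)//B3LYP-D3(BJ)/def2-SVP the barrier, counted from the separated molecules, rises by 8.0 kcal/mol; both barriers are in electronic energy in the gas phase.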